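`Clc1ccccc1[N:9]=[N+:4]=[N-:2].CO/[CH:6]=[CH:8]/C#N`

Start with the ring in which the bonds change: five atoms, N9, N4 and N2 from the azide, and C6 and C8 from the alkene. The step on the page is `Clc1ccccc1[N:9]=[N+:4]=[N-:2].CO/[CH:6]=[CH:8]/C#N>>CO[C@@H:6]1[N:2]=[N:4][N:9](c2ccccc2Cl)[C@H:8]1C#N`. The step drawn here, read from left to right, is a 1,3-dipolar cycloaddition of an azide to an alkene.

On the left, the azide is a chain of three nitrogens. N9 is bonded to the benzene ring, and the chlorine sits on the ring carbon next to the one that carries N9. N4 stands in the middle of the chain with the formal plus charge, and N2 is the terminal nitrogen with the formal minus charge. The alkene has two carbons at its double bond: C6 carries the methoxy group and C8 carries the cyano group.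

On the right, N9 is bonded to C8 and N2 is bonded to C6, so the chain and the two carbons have closed into one ring of three nitrogens in a row and two carbons. The drawing therefore asks for two new bonds, N9-C8 and N2-C6. N9-N4 drops to a single bond. C8-C6 drops to a single bond. The cyano group stays on C8, the methoxy group stays on C6, and the benzene ring with its chlorine stays on N9. C6 and C8 are now stereocentres, each with one hydrogen. Two things stay open from the drawing alone: the height of the climb, and where its top lies on the way.

Unless something else is named, an energy here is an electronic energy at B3LYP-D3(BJ)/def2-SVP in the gas phase and a barrier is counted from the complex of the two partners. The bond orders are of Wiberg's kind, in the IAO basis and the charges are IAO charges.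

Look at N9-C8 and N2-C6 on the climb. The point at 23% of the stretch of the path in which the bonds change has an electronic energy at B3LYP-D3(BJ)/def2-SVP in the gas phase of 20.4 kcal/mol above the complex of the two partners, with 2.31 Å for N9-C8 (bond order 0.12), 2.29 Å for N2-C6 (0.17).

Where does the transition state lie? The transition state comes at 48% of the stretch of the path in which the bonds change.

How far have the bond changes come there? Judged by how far the bond changes have come at the transition state, 41% on average (under 40% early, over 60% late), the transition state is central; the per cent of the stretch says where it lies on the way, which is another measure.

How high does the climb go? The calculation gives a barrier of 25.6 kcal/mol in electronic energy above the complex of the two partners at B3LYP-D3(BJ)/def2-SVP in the gas phase. Next to it stands a barrier of 28.6 kcal/mol in electronic energy above the complex of the two partners at ωB97M-V/def2-TZVP//B3LYP-D3(BJ)/def2-SVP in the gas phase.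

Look again at N9-C8 and N2-C6. The point at 50% of the stretch of the path in which the bonds change has an electronic energy at B3LYP-D3(BJ)/def2-SVP in the gas phase of 25.6 kcal/mol above the complex of the two partners, with 2.08 Å for N9-C8 (bond order 0.36), 1.99 Å for N2-C6 (0.45).

The point at 50% of that stretch is not the path's end: its energy stands 33.9 kcal/mol above the minimum at the product end of the path. The step as a whole has a reaction energy of -8.3 kcal/mol in electronic energy between the minima at the two ends of the path at B3LYP-D3(BJ)/def2-SVP in the gas phase. B3LYP-D3(BJ)/def2-SVP puts this step's reaction energy too high: on the same geometries ωB97M-V/def2-TZVP gives -16.7 kcal/mol.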